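Which groups sit on the reacting atoms of `CC[C:9](C)=[N+:1]=[N-:3].c1csc([C:7]#[CH:2])c1>>CC[C@@:9]1(C)[N:1]=[N:3][CH:2]=[C:7]1c1cccs1`? C9 of the diazo compound carries a methyl group and an ethyl group, and a double bond joins it to N1. N1 is the middle atom of the diazo unit and bears the formal plus charge, while N3 at its end bears the formal minus charge. On the alkyne, C7 carries the thiophene ring, joined through the ring carbon next to sulfur, and C2 at the other end carries one hydrogen.

Which end meets which? The diazo unit brings three atoms in a row, C9, N1 and N3, and the alkyne brings two, C7 and C2. In the product as drawn, C9 is bonded to C7 and N3 is bonded to C2, so the chain closes to a ring of five atoms. The carbon with the methyl and ethyl groups thus stands next to the carbon with the thiophene ring, and the carbon with the hydrogen stands next to N3.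

What becomes of the drawn bonds? Two bonds form in the same step, C9-C7 and N3-C2. C9-N1 drops to a single bond, and C7-C2 drops from a triple to a double bond. N1-N3 is drawn double on both sides, and the product bears no formal charges. C9 now holds four different groups: methyl, ethyl, N1 and C7. The thiophene ring is drawn alike on both sides.

What shape does the saddle point take? At the transition state of this step, the reacting atoms form a ring of five atoms.

How high is that saddle point?

Energies are electronic, at B3LYP-D3(BJ)/def2-SVP; the barrier is counted from the complex of the two partners; each number in a solvent rests on single points at the gas-phase geometries and is set against the gas phase; 0.5 kcal/mol or less counts as about the same.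

For this step the calculation finds a barrier of 15.1 kcal/mol in the gas phase.

In the conductor-like model acetonitrile raises the barrier by 0.5 kcal/mol and toluene raises it by 0.3 kcal/mol: both count as about the same as in the gas phase.

In SMD acetonitrile raises the barrier by 0.4 kcal/mol and toluene raises it by 0.3 kcal/mol: both count as about the same as in the gas phase.

The conductor-like model and SMD lie within 0.5 kcal/mol of each other in the barrier, for each solvent.

The charges are IAO charges.

The labelled atoms are the diazo carbon C9, the diazo nitrogens N1 and N3, and the alkyne carbons C7 and C2; at them C9-C7 and N3-C2 form, C9-N1 drops to a single bond, and C7-C2 drops from a triple to a double bond.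

Signs aside, the labelled atoms bear 0.13 e less charge at the transition state than at the reactant end of the path.

Take 100 steps computed alike whose labelled atoms bear over 0.10 e less charge, signs aside, at the transition state: acetonitrile in the conductor-like model lowers the barrier in 31 of them, leaves it about the same in 36 and raises it in 33; this step is among the 36 with about the same barrier; in SMD acetonitrile leaves this step's barrier about the same.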